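Start with the two partners as drawn. One partner is `c1ccc([C:4]#[N+:5][CH2-:6])cc1`. A phenyl ring sits on C4, N5 stands between C4 and C6, and C6 is a methylene end with two hydrogens. N5 carries a formal positive charge and C6 a formal negative one. The other partner is `Fc1ccccc1[C:9]#[CH:1]`. A benzene ring with a fluorine beside its point of attachment sits on C9, and C1 carries a single hydrogen. C4 and C6 each have to bond to one carbon of the alkyne. The drawn products each hold a five-membered ring.

The alkyne can meet the other partner in two orientations, and these are the rival paths. On the substituted carbon at unsubstituted carbon path, `c1ccc([C:4]#[N+:5][CH2-:6])cc1.Fc1ccccc1[C:9]#[CH:1]>>Fc1ccccc1[C:9]1=[CH:1][C:4](c2ccccc2)=[N:5][CH2:6]1`, C4-C1 forms and C6-C9 forms. The phenyl-bearing C4 ends up bonded to the bare C1 in `Fc1ccccc1C1=CC(c2ccccc2)=NC1`. On the substituted carbon at substituted carbon path, `c1ccc([C:4]#[N+:5][CH2-:6])cc1.Fc1ccccc1[C:9]#[CH:1]>>Fc1ccccc1[C:9]1=[CH:1][CH2:6][N:5]=[C:4]1c1ccccc1`, C4-C9 forms and C6-C1 forms. The phenyl ring and the fluorinated ring then stand on neighbouring ring carbons, C4 and C9, in `Fc1ccccc1C1=CCN=C1c1ccccc1`.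

From these structures, the forecaster reasoned that C4 would lead in bond formation. It expected C1 to be the reactive end of the alkyne, with its bare carbon open to attack. The forecaster argued that two aryl rings on the neighbouring centres C4 and C9 would get in each other's way. It thought that the ortho fluorine would add to that. The forecaster expected that the substituted carbon at unsubstituted carbon path would have the lower barrier, and it guessed a size for the gap between the two paths.

Unless something else is named, an energy here is an electronic energy at ωB97M-V/def2-TZVP on geometries from B3LYP-D3(BJ)/def2-SVP in the gas phase, and a barrier is counted from the separated molecules. Concerning the order of the two barriers, the blind forecast that the substituted carbon at unsubstituted carbon path would have the lower barrier does not hold: the barrier in electronic energy above the separated molecules at ωB97M-V/def2-TZVP//B3LYP-D3(BJ)/def2-SVP in the gas phase on the substituted carbon at substituted carbon path, 6.2 kcal/mol, is lower than that on the substituted carbon at unsubstituted carbon path, 7.4 kcal/mol. The blind forecast of 2.0 kcal/mol for the gap by which the substituted carbon at unsubstituted carbon path would lie below the other, both barriers taken in electronic energy above the separated molecules at ωB97M-V/def2-TZVP//B3LYP-D3(BJ)/def2-SVP in the gas phase, came out 3.2 kcal/mol too large.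

Now the structures behind those barriers. For the path that joins C4 to C1, the optimised structure has 2.32 Å for C4-C1 and 2.68 Å for C6-C9 at the transition state of the substituted carbon at unsubstituted carbon path. For the path that joins C4 to C9, the saddle point shows 2.53 Å for C4-C9 and 2.42 Å for C6-C1 at the transition state of the substituted carbon at substituted carbon path. By these lengths, the guess that C4 would lead in bond formation holds on the path that joins C4 to C1, but not on the path that joins C4 to C9. The two saddle points pair the atoms differently: C4 bonds to C1 in one and to C9 in the other.

Between the two paths, the barrier in electronic energy above the separated molecules at ωB97M-V/def2-TZVP//B3LYP-D3(BJ)/def2-SVP in the gas phase of the substituted carbon at substituted carbon path lies 1.2 kcal/mol below that of the substituted carbon at unsubstituted carbon path. The substituted carbon at substituted carbon path is favoured over the substituted carbon at unsubstituted carbon path, of the paths computed.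

What sets the two saddle points apart? Bond orders are Wiberg bond orders in the IAO basis, at B3LYP-D3(BJ)/def2-SVP. How far have the new bonds come at each one? Here the mean share of their change in bond order that the two forming bonds have made at the transition state of the substituted carbon at unsubstituted carbon path, 18%, and that at the transition state of the substituted carbon at substituted carbon path, 18%, are about the same. Turning to the balance between the two new bonds, the synchronicity at the transition state of the substituted carbon at unsubstituted carbon path, 0.81, is larger than that at the transition state of the substituted carbon at substituted carbon path, 0.74. For the position along the path, the transition state is early in both paths.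

The two five-membered rings are isomers, and the calculation sets them apart as well: the reaction energy in electronic energy between the separate, relaxed molecules of the two sides at ωB97M-V/def2-TZVP//B3LYP-D3(BJ)/def2-SVP in the gas phase on the substituted carbon at unsubstituted carbon path, -98.0 kcal/mol, is lower than that on the substituted carbon at substituted carbon path, -95.8 kcal/mol. A second pair of barriers belongs here: the barrier in electronic energy above the separated molecules at B3LYP-D3(BJ)/def2-SVP in the gas phase on the substituted carbon at substituted carbon path, 1.6 kcal/mol, is lower than that on the substituted carbon at unsubstituted carbon path, 3.2 kcal/mol.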